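`[c:4]1([cH:3]cc(c[c:9]1[Cl:10])Cl)-[c:12]1[c:7]([c:5](nc2CN(C([c:6]21)=[O:2])C(OCC)=O)C)[CH2:1][NH2:8]`

Start with the neighbours of the moving bond: an aminomethyl arm and a fused five-membered lactam on the pyridine, and a chlorine and a bare ring hydrogen on the phenyl. Here is the molecule, with C12-C4 as the bond that turns: `[c:4]1([cH:3]cc(c[c:9]1[Cl:10])Cl)-[c:12]1[c:7]([c:5](nc2CN(C([c:6]21)=[O:2])C(OCC)=O)C)[CH2:1][NH2:8]`. No bond forms or breaks: this is a rotation around the bond between two aromatic rings, through the flat form. Of the four atoms beside the axis, C6 belongs to a fused ring, C7 bears a methylene carbon, C3 bears a hydrogen and C9 bears a chlorine. Both energies and geometries rest on OrbMol v2, which is a neural network potential. In the flat form C7 lines up with C3, and C6 with C9. A second flat form, C7 beside C9, was left out.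

The forecaster looked only at the drawing and the motion. The forecaster reasoned that the groups around the bond held the rings nearly perpendicular at the start, with a little give on the hydrogen side and room for the aminomethyl group to lean or turn its amine toward the aryl face or the chlorine. In the flat passage, the hydrogen on C3 was judged to slide past the aminomethyl carbon as a moderate clash, eased by rotating that group until its hydrogens faced the ring. The costly contact was taken to be the chlorine on C9 against the lactam carbonyl at C6, where the five-membered ring splayed the carbonyl carbon outward and opened the gap, though oxygen O2 still aimed into the bay and pushed against the chlorine. Relief was sought in bending at C12 and C4, some buckling out of the plane and stretching of the central bond. The forecaster likened the case to a biaryl with its flanks largely filled but one substituent pinned back, and settled on a substantial barrier below the fully hindered range.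

Gas-phase electronic energy is meant, counted from the first minimum, save where noted. The calculation puts the turn at a barrier of 39.0 kcal/mol in electronic energy. One initial conformer underlies the barrier. On the barrier in electronic energy the forecaster gave 21.0 kcal/mol, which is 18.0 kcal/mol too low. The second figure to carry away is 40.2 kcal/mol as the free energy of activation at 298 K (low modes treated after Grimme).

Now for the shape at the top of the climb. At the transition state the angle between the two ring planes comes to 18°; it is about 85° before the turn and about 80° after the turn. The guess for the twist at the start, 79°, lay about 6° too narrow. On the edge where C7 faces C3, the closest contact at the transition state is H1···H3 at 1.93 Å. Where C6 passes C9, the nearest approach is O2···Cl10 at 2.78 Å. The angle C6-C12-C4 reads 127° in the transition state, against 121° before the turn and 121° after the turn. Before the turn C12-C4 is 1.49 Å, at the transition state 1.50 Å, after the turn 1.49 Å. The torsion angle C5-C7-C1-N8 measures 147° at the transition state. A turn about C7-C1 comes with the motion. The potential was fitted to ωB97M-V/def2-TZVPD. The end lies at 0.6 kcal/mol in electronic energy against the start, which counts as level. The free energy of the step at 298 K comes to 0.2 kcal/mol.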